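`C[N:6](C)[CH2:7]/[C:1](N)=[NH+:9]\[CH2-:2]`

Let us take this one slowly, and start with the bonds. C2-N6 forms. N6-C7 breaks. Here is the whole change with its labels: `C[N:6](C)[CH2:7]/[C:1](N)=[NH+:9]\[CH2-:2]>>C[N:6](C)[CH2:2][NH:9][C:1](N)=[CH2:7]`.

Look at the reactant, `C[N:6](C)[CH2:7]/[C:1](N)=[NH+:9]\[CH2-:2]`. The dimethylamino nitrogen N6 is bonded to the methylene carbon C7, C7 is bonded to C1, and C1 carries an amino group and is drawn with a double bond to N9. N9 bears the formal positive charge and holds the methylene carbon C2, which bears the formal negative charge. Now look at the product, `C[N:6](C)[CH2:2][NH:9][C:1](N)=[CH2:7]`. Where is N6 now? It is bonded to C2. The formal charges are gone, C1-N9 is now a single bond, and C7 is drawn as a terminal methylene carbon, doubly bonded to C1. So the dimethylamino group moves from one carbon to another within the same molecule.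

What do you still have to find out? Three things. Do the two bonds at N6 change in one go, or one after the other? Where on the path does the transition state lie? And how high is the climb?

Two conventions are needed for the walk along the path. For the energies, energies are given in electronic energy at B3LYP-D3(BJ)/def2-SVP in the gas phase, unless something else is named, and a barrier is counted from the minimum at the reactant end of the path. For the bonds, by bond order is meant the Wiberg bond order in the IAO basis.

Begin at the reactant end of the stretch, and keep your eye on N6 and its two carbon partners. The calculation finds that at 2% of the stretch of the path in which the bonds change the electronic energy at B3LYP-D3(BJ)/def2-SVP in the gas phase is 28.7 kcal/mol above the minimum at the reactant end of the path, with C2-N6 at 2.22 Å (bond order 0.14), N6-C7 at 1.47 Å (0.99).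

Now move on toward the middle of the stretch. What do you look at there? The same two distances and the same two bond orders, read side by side, and the energy that goes with them. In the computed path, at 49% of that stretch the energy is 44.9 kcal/mol, with C2-N6 at 1.71 Å (bond order 0.67), N6-C7 at 1.66 Å (0.71).

Where is the top of the path among these points? On this scale, the transition state comes at 44% of the stretch of the path in which the bonds change.

Is there a resting place anywhere on the way, a second hump to cross? For the profile as computed, the path has a single stage.

How high is the climb, then? The saddle point stands for a 45.2 kcal/mol barrier in electronic energy above the minimum at the reactant end of the path at B3LYP-D3(BJ)/def2-SVP in the gas phase. Energies on the same geometries at the second level give a 38.0 kcal/mol barrier in electronic energy above the minimum at the reactant end of the path at ωB97M-V/def2-TZVP//B3LYP-D3(BJ)/def2-SVP in the gas phase.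

That leaves the question of sequence at N6, the atom that both changing bonds share. Which of its two bonds moves ahead of the other? Compare where each one passes its midpoint: C2-N6 reaches half of its change at 38% of the stretch of the path in which the bonds change, and N6-C7 reaches half of its change at 62% of that stretch. As for the verdict on the sequence, along the path N6-C7 lags behind C2-N6.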